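I take the groups off the drawing: `CC[c:1]1o[cH:5][cH:2][cH:3]1.CC(=O)OC[CH:6]=[O:9]>>CC[C@:1]12O[C@H:5]([CH:2]=[CH:3]1)[O:9][C@@H:6]2COC(C)=O`. An ethyl group sits on C1 of the furan ring. C3 stands next to C1. C5, on the other side of the ring oxygen, carries a hydrogen, and C2 stands next to it. On the partner, C6 is the aldehyde carbon, it bears the acetoxymethyl group, and O9 is its carbonyl oxygen. Now I commit to the bonds. C1-C6 forms. C5-O9 forms. C6-O9 drops to a single bond. C1-C3 and C2-C5 each drop to a single bond, and C3-C2 rises to a double bond.

As drawn, from left to right, this step is a hetero-Diels-Alder reaction of a diene with a heterodienophile.

How hard is this? The forecaster reasoned that giving up the stabilisation of the furan ring would raise the barrier. It judged the aldehyde to be a weak dienophile. The ester group was thought to be too remote from C6 for more than a mild inductive pull. The forecaster concluded that the climb would be hard. The forecaster reasoned that two new sigma bonds would replace a carbonyl pi bond and the pi system of the ring. It expected the oxabicyclic framework to cut that gain back and still leave the step downhill.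

Now the height. Unless something else is named, an energy here is an electronic energy at ωB97M-V/def2-TZVP on geometries from B3LYP-D3(BJ)/def2-SVP in the gas phase and a barrier is counted from the separated molecules. The climb comes out as a barrier of 22.2 kcal/mol in electronic energy above the separated molecules at ωB97M-V/def2-TZVP//B3LYP-D3(BJ)/def2-SVP in the gas phase. The blind forecast of 27.0 kcal/mol for the barrier in electronic energy above the separated molecules at ωB97M-V/def2-TZVP//B3LYP-D3(BJ)/def2-SVP in the gas phase came out 4.8 kcal/mol too high.

I go on to the other kinds of energy. With zero-point energy I get a barrier of 24.1 kcal/mol in electronic energy with zero-point energy above the separated molecules at ωB97M-V/def2-TZVP//B3LYP-D3(BJ)/def2-SVP in the gas phase. Enthalpy gives a barrier of 23.2 kcal/mol in enthalpy above the separated molecules at ωB97M-V/def2-TZVP//B3LYP-D3(BJ)/def2-SVP in the gas phase. Harmonic free energy brings a barrier of 37.5 kcal/mol in free energy (harmonic, 1 atm) above the separated molecules at ωB97M-V/def2-TZVP//B3LYP-D3(BJ)/def2-SVP in the gas phase. Treating the low modes after Grimme gives a barrier of 38.3 kcal/mol in free energy (low modes after Grimme, 1 atm) above the separated molecules at ωB97M-V/def2-TZVP//B3LYP-D3(BJ)/def2-SVP in the gas phase.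

The standard state of a free energy is the reference pressure or concentration at which every species is taken to stand, and for dissolved species that is a fixed molar concentration. At that molar state the harmonic treatment gives a barrier of 35.6 kcal/mol in free energy (harmonic, 1 M) above the separated molecules at ωB97M-V/def2-TZVP//B3LYP-D3(BJ)/def2-SVP in the gas phase. The low modes after Grimme then give a barrier of 36.4 kcal/mol in free energy (low modes after Grimme, 1 M) above the separated molecules at ωB97M-V/def2-TZVP//B3LYP-D3(BJ)/def2-SVP in the gas phase.

Next I move the zero. The complex of the two partners is the other starting point. Counted from it, I find a barrier of 26.6 kcal/mol in electronic energy above the complex of the two partners at ωB97M-V/def2-TZVP//B3LYP-D3(BJ)/def2-SVP in the gas phase. For harmonic free energy the same zero gives a barrier of 31.0 kcal/mol in free energy (harmonic, 1 M) above the complex of the two partners at ωB97M-V/def2-TZVP//B3LYP-D3(BJ)/def2-SVP in the gas phase.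

Then the gap between the two zeros. Counted from the complex of the two partners the barrier in electronic energy at B3LYP-D3(BJ)/def2-SVP in the gas phase is 6.1 kcal/mol higher than counted from the separated molecules. The depth of the complex is no sharp number here: in a double-zeta basis close partners borrow each other's basis functions, and that lowers both the complex and the transition state by a few kcal/mol against the separated molecules.

Now I look at where the step leads. I get a reaction energy that comes to -0.5 kcal/mol in electronic energy between the separate, relaxed molecules of the two sides at ωB97M-V/def2-TZVP//B3LYP-D3(BJ)/def2-SVP in the gas phase. The blind forecast of -7.0 kcal/mol for the reaction energy in electronic energy between the separate, relaxed molecules of the two sides at ωB97M-V/def2-TZVP//B3LYP-D3(BJ)/def2-SVP in the gas phase came out 6.5 kcal/mol too low. I also note a reaction energy that comes to 3.9 kcal/mol in electronic energy between the minima at the two ends of the path at ωB97M-V/def2-TZVP//B3LYP-D3(BJ)/def2-SVP in the gas phase. I finish on a reaction energy that comes to 9.2 kcal/mol in electronic energy between the minima at the two ends of the path at B3LYP-D3(BJ)/def2-SVP in the gas phase.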